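How close do the two reacting carbons stand at the transition state of this step, and what does reaching that geometry cost? The reaction as drawn is `c1cc(C(C)(C)C)ccc1Oc1cc(ccc1)[C@H]1N(C([C@@H](S1)C)=O)[CH:4]CO.[CH:1](=[CH2:6])C(OC)=O>>CC(c1ccc(cc1)Oc1cc(ccc1)[C@@H]1S[C@H](C(N1[C@H:4]([CH2:6][CH:1]C(=O)OC)CO)=O)C)(C)C`. In kind, the step is an addition of a carbon radical to an alkene that bears an acceptor group.

What do the structures give? In the substrate, C4 is drawn as a radical centre: it bears one hydrogen, a ring nitrogen and a carbon carrying a hydroxyl group. That nitrogen belongs to a five-membered ring that also holds a sulfur atom and a carbonyl group. Neither the methyl group nor the aryl group on this ring is bonded to C4. In the methyl acrylate, C6 is the methylene end of the double bond and C1 bears the ester group. One bond forms, C4-C6, and none breaks as drawn. C6-C1 becomes single, and the product carries its radical centre on C1, next to the ester group.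

What has to be known next is the geometry of the transition state. How long is the forming bond there, and what has become of the double bond? The computed structure shows C4-C6 at 2.28 Å at the saddle point and C6-C1 measuring 1.36 Å in the transition structure. What are the values for C6-C1 on either side of that picture? The calculation yields a C6-C1 distance of 1.33 Å at the path's start and C6-C1 measuring 1.48 Å at the product end. And the new bond in the product? There the structure shows C4-C6 of length 1.55 Å at the end of the path.

That leaves the energies, and what they are worth depends on their origin. For all that comes now, gas-phase free energy (298 K and 1 atm, low modes after Grimme) is meant, counted from the two partners' complex. A neural network potential named OrbMol v2 provided both geometries and energies. How high is the step? The calculation returns a 6.0 kcal/mol barrier. And where does it finish? The step comes out with a reaction energy that comes to -15.7 kcal/mol from one end of the path to the other. The start is one located arrangement of the partners, in one conformer, which need not be the lowest. The potential imitates ωB97M-V in def2-TZVPD. Not drawn is a hydrogen bond at the end, from a hydroxyl hydrogen of the substrate to a bridging oxygen of the methyl acrylate.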